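Look at the drawing with me and read off the groups at the reacting atoms: `CC(=O)[C:1]#[N+:3][O-:9].C/[N:6]=[CH:8]/CC(F)(F)F>>CC(=O)[C:1]1=[N:3][O:9][C@@H:8](CC(F)(F)F)[N:6]1C`

As drawn, from left to right, this step is a 1,3-dipolar cycloaddition of a nitrile oxide to an imine.

What sits on C1? An acetyl group, joined through its carbonyl carbon, and C1 is triple-bonded to N3, which carries a formal plus charge and holds O9 with its formal minus charge. And on the other molecule? N6 bears a methyl group and is double-bonded to C8, while C8 carries one hydrogen and a trifluoroethyl group, attached through its methylene end. Which bonds must form? Two: C1-N6 and O9-C8, each a new bond between the two molecules. What becomes of the bonds already there? C1-N3, triple in the reactant, is drawn double in the product, N6-C8 drops to a single bond, and both formal charges are gone. What do you get? A five-membered ring of C1, N3, O9, C8 and N6. Its C8 bears four different substituents, namely hydrogen, O9, N6 and the trifluoroethyl group, and is a stereocentre with the configuration drawn.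

Each barrier stands above the separated molecules; the level is B3LYP-D3(BJ)/def2-SVP throughout, and the kind of energy is electronic; a solvent model enters by single points alone, on the geometries optimised in the gas phase. This step's barrier is 4.2 kcal/mol in the gas phase and 4.8 kcal/mol in a conductor-like polarizable continuum model of acetonitrile, and the shift is +0.6 kcal/mol. Among the steps counted for the class, 73 in all, the median shift of the barrier is +2.2 kcal/mol; eight of ten lie between +0.6 kcal/mol and +3.2 kcal/mol; this step, itself counted, lies at the lower edge of that span. Where a further step of this class comes in, add 2.2 kcal/mol to its barrier in the gas phase to estimate the one in the conductor-like model of acetonitrile, plus or minus 1.6 kcal/mol (so far does the span reach from its median); the margin is as wide as the shift scatters in the class and says nothing of a model's accuracy; with 1.6 kcal/mol of margin on 2.2 kcal/mol, eight cases of ten share the sign of the shift, while its size runs from +0.6 kcal/mol to +3.2 kcal/mol. Worked through for this step, 4.2 kcal/mol plus 2.2 kcal/mol equals 6.4 kcal/mol, and the calculation in the conductor-like model of acetonitrile has 4.8 kcal/mol, a distance of 1.6 kcal/mol, inside the margin; without the 2.2 kcal/mol of the rule the gap is 0.6 kcal/mol, the smaller of the two: here the 2.2 kcal/mol takes the estimate further off.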